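Question: how high is the barrier of `c1ccc([C@H](c2ccc(O)cc2)[C:4](=[CH2:8])c2cc(ccc2)Cl)nc1.C[CH:3]C>>c1(ccc(cc1)O)[C@H]([C:4](c1cccc(Cl)c1)[CH2:8][CH:3](C)C)c1ncccc1`, and what does its transition state look like?

C8 is a terminal methylene carbon, double-bonded to C4. C4 carries a meta-chlorophenyl ring and a stereocentre that bears a pyridine ring, a para-hydroxyphenyl ring and one hydrogen. C3 is the radical carbon of the isopropyl radical, with two methyl groups and one hydrogen. In the product, C8-C3 is a new bond, C8-C4 turns into a single bond, and the unpaired electron sits on C4. The drawing shows an addition of a carbon radical to the methylene end of a vinyl arene.

From the structures one would expect a clearly exothermic step, since a sigma bond would be gained at the expense of a pi bond and the radical on C4 would enjoy benzylic stabilization. That should mean an early transition state with a long forming bond. The forecaster reasoned that dispersion contacts between the isopropyl radical and the large aromatic substrate would bind the partners before reaction. Some of this attraction should be lost or reorganized at the saddle point, and that loss should add to the barrier.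

The double bond shows C8-C4 measuring 1.33 Å at the start of the path. The calculation then has C8-C3 of length 2.30 Å at the saddle, beside a C8-C4 distance of 1.36 Å in the transition structure. The guess of 2.30 Å for C8-C3 turned out right to the printed digit. On the other side stand C8-C3 measuring 1.55 Å at the path's end and C8-C4 measuring 1.50 Å in the path's last minimum.

For the energies, numbers mean gas-phase electronic energy, counted from the complex of both partners. The origin of the energies and geometries is OrbMol v2, which is a neural network potential. This step has a 5.8 kcal/mol barrier. The blind forecast of 8.0 kcal/mol for the barrier lay 2.2 kcal/mol too high. For the whole step, the calculation returns a reaction energy of -27.0 kcal/mol, from start to end of the path. One arrangement and conformer of the partners was followed, and a lower one may exist. The potential approximates ωB97M-V in def2-TZVPD.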